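`Cn1cc[n:5]c1.C/C=C/[CH2:8][Br:6]`

The nitrogen N5 sits in a five-membered ring of three carbon atoms and two nitrogen atoms, and it bears no substituent; the other ring nitrogen bears a methyl group. C8 in the second partner is a methylene carbon with two neighbours besides its hydrogens: Br6 on one side and a carbon of a carbon-carbon double bond on the other. The far carbon of that double bond carries a methyl group. The reaction as drawn is `Cn1cc[n:5]c1.C/C=C/[CH2:8][Br:6]>>C/C=C/[CH2:8][n+:5]1ccn(C)c1.[Br-:6]`. The step drawn here, read from left to right, is a Menshutkin-type alkylation of an azine or azole at nitrogen by an alkyl halide. On the right of the arrow N5 is bonded to C8, the ring carries a formal positive charge, and the bromine stands alone as a bromide anion with a formal negative charge. The double bond and the methyl groups appear unchanged on both sides. From the drawing, then, N5-C8 forms and C8-Br6 breaks, and C8 is the one atom that takes part in both bonds.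

What stands open is where the transition state lies on the way from one side to the other, how high it stands, and whether the two bonds change together or one after the other. The path answers these points, told from the reactant end onward. Here the level is B3LYP-D3(BJ)/ma-def2-SVP (with p functions on hydrogen) in a conductor-like polarizable continuum model of acetonitrile, energies are told in electronic energy and a barrier is measured from the complex of the two partners, save where something else is named; the geometries were optimised in that medium too. The bond orders are of Wiberg's kind, in the IAO basis.

Attention goes to C8, which holds both changing bonds. 27% into the stretch of the path in which the bonds change, the electronic energy at B3LYP-D3(BJ)/ma-def2-SVP (with p functions on hydrogen) in a conductor-like polarizable continuum model of acetonitrile stands at 7.5 kcal/mol above the complex of the two partners; N5-C8 is 2.55 Å long (bond order 0.10), C8-Br6 is 2.42 Å long (0.57). Where does the transition state lie? 40% of the stretch of the path in which the bonds change lies before the transition state. How high does it stand? The calculation finds a barrier that comes to 8.4 kcal/mol above the complex of the two partners, in electronic energy at B3LYP-D3(BJ)/ma-def2-SVP (with p functions on hydrogen) in a conductor-like polarizable continuum model of acetonitrile. Beside it stands a barrier that comes to 14.7 kcal/mol above the complex of the two partners, in electronic energy at ωB97M-V/def2-TZVP//B3LYP-D3(BJ)/ma-def2-SVP (with p functions on hydrogen) in a conductor-like polarizable continuum model of acetonitrile.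

How far have the two bonds changed at that point? At the transition state the two forming and breaking bonds stand, on average, at 38% of their change in bond order; under 40% counts as early and over 60% as late, so it is early; the per cent of the stretch measures something else, the place on the way. Which of the two has come further there? C8-Br6 is further along than N5-C8 at the transition state. Do the two bonds change together or one after the other? Along the path N5-C8 lags behind C8-Br6. C8-Br6 has made half of its change by 36% of the stretch of the path in which the bonds change, and N5-C8 has made half of its change by 65% of that stretch.

Next, the atoms to look at are N5, C8 and Br6. 76% into the stretch of the path in which the bonds change, the electronic energy at B3LYP-D3(BJ)/ma-def2-SVP (with p functions on hydrogen) in a conductor-like polarizable continuum model of acetonitrile stands at 0.8 kcal/mol below the complex of the two partners; N5-C8 is 1.92 Å long (bond order 0.61), C8-Br6 is 3.01 Å long (0.08). The path goes on beyond the point at 76% of that stretch: the energy there is still 28.2 kcal/mol above the minimum at the product end of the path. The step carries a -29.0 kcal/mol reaction energy between the minima at the two ends of the path, in electronic energy at B3LYP-D3(BJ)/ma-def2-SVP (with p functions on hydrogen) in a conductor-like polarizable continuum model of acetonitrile.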